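Right, what do I have? The step as drawn is `C=C/[CH:6]=[N+:8](/C)[O-:7].CC/[CH:4]=[CH:2]/C=O>>C=C[C@H:6]1[N:8](C)[O:7][C@@H:2](C=O)[C@@H:4]1CC`. I read the groups off it. C6 carries a vinyl group and is double-bonded to N8. N8 carries a methyl group and O7. N8 has the positive formal charge, O7 the negative one. In the other molecule, C4 and C2 share a double bond. C4 carries an ethyl group, C2 a formyl group.

As drawn, from left to right, this step is a 1,3-dipolar cycloaddition of a nitrone to an alkene.

Now the bonds. Two bonds form: C6-C4 and O7-C2. C6-N8 drops to a single bond. C4-C2 drops to a single bond. The drawn product has a ring of five atoms: C6, N8, O7, C2 and C4. N8 and O7 carry no formal charge there. The vinyl group stays on C6, the methyl group on N8, the ethyl group on C4 and the formyl group on C2. So the vinyl and ethyl groups end up on neighbouring ring atoms, and the formyl group stands on the ring carbon bonded to O7. The path I follow is the exo one, s-cis at the carbonyl group on C2.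

I commit to two conventions now. For the bonds, by bond order is meant the Wiberg bond order in the IAO basis. For the energies, unless something else is named, an energy here is an electronic energy at B3LYP-D3(BJ)/def2-SVP in the gas phase and a barrier is counted from the complex of the two partners.

I walk the path with my eye on C6 and C4, and on O7 and C2. In the calculation, once 1% of the stretch of the path in which the bonds change lies behind, the electronic energy at B3LYP-D3(BJ)/def2-SVP in the gas phase has come to 5.6 kcal/mol above the complex of the two partners; C6-C4 measures 2.64 Å (bond order 0.07), O7-C2 measures 2.55 Å (0.05).

Do C6-C4 and O7-C2 change together, or one after the other? Along the path C6-C4 changes before O7-C2. I take each bond by itself: C6-C4 has made half of its change by 46% of the stretch of the path in which the bonds change, and O7-C2 has made half of its change by 64% of that stretch. The path has a single stage.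

Where does the transition state lie? 48% of the stretch of the path in which the bonds change lies before the transition state.

How far have the two forming bonds come there? Early or late is judged here by the bond orders: on average the two forming bonds have come 43% of their way at the transition state (early under 40%, late over 60%), which makes it central; the place on the way, in per cent of the stretch, is a second measure.

Which of the two has come further at the transition state? At the transition state, O7-C2 is less advanced than C6-C4.

And how high does it stand? The climb comes out as a barrier of 18.1 kcal/mol in electronic energy above the complex of the two partners at B3LYP-D3(BJ)/def2-SVP in the gas phase. Beside it stands a barrier of 20.4 kcal/mol in electronic energy above the complex of the two partners at ωB97M-V/def2-TZVP//B3LYP-D3(BJ)/def2-SVP in the gas phase.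

I look at C6-C4 and O7-C2 once more. Once 49% of the stretch of the path in which the bonds change lies behind, the electronic energy at B3LYP-D3(BJ)/def2-SVP in the gas phase has come to 18.2 kcal/mol above the complex of the two partners; C6-C4 measures 1.96 Å (bond order 0.54), O7-C2 measures 2.18 Å (0.33).

At 49% of that stretch the path is not yet at its end: the energy there lies 26.6 kcal/mol above the minimum at the product end of the path. For the step as drawn, the calculation finds a reaction energy of -8.4 kcal/mol in electronic energy between the minima at the two ends of the path at B3LYP-D3(BJ)/def2-SVP in the gas phase. B3LYP-D3(BJ)/def2-SVP puts this step's reaction energy too high: on the same geometries ωB97M-V/def2-TZVP gives -18.2 kcal/mol.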